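`FC(F)[CH2:7][OH:4].C1C[C:1](=[O:6])C1>>FC(F)[CH:7]=[O:4].C1C[CH:1]([OH:6])C1`

`COC[CH2:7][OH:4].C1C[C:1](=[O:6])C1>>COC[CH:7]=[O:4].C1C[CH:1]([OH:6])C1`

As drawn, from left to right, either reaction is an uncatalysed transfer of two hydrogens from an alcohol to a carbonyl group.

The single change between the two structures is the group on C7: a difluoromethyl group in the difluoromethyl member, a methoxymethyl group in the methoxymethyl member. The difluoromethyl group is one carbon bearing two fluorines and one hydrogen; the methoxymethyl group is a methylene carbon bonded to the oxygen of a methoxy group. Each alcohol is primary: C7 carries the hydroxyl oxygen O4, which bears H4, along with H7, a second hydrogen and the varied group. The other reactant in both members is cyclobutanone, a ring of four carbons with one ketone group. Its carbonyl carbon is C1 and its carbonyl oxygen is O6. In both members, two bonds form and two break. H7-C7 breaks and H7-C1 forms, which places H7 on C1; O4-H4 breaks and H4-O6 forms, which places H4 on O6. C7-O4 rises to a double bond, and C1-O6 drops to a single bond. The changed group is bonded directly to C7, an atom at which a bond breaks, and it stays bonded there in the product. The products are cyclobutanol, with C1 bearing the former H7 and the hydroxyl oxygen O6, and an aldehyde with C7 as its carbonyl carbon: difluoroacetaldehyde in the difluoromethyl member, methoxyacetaldehyde in the methoxymethyl member.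

Electronic energy and the level B3LYP-D3(BJ)/def2-SVP apply to every barrier here; each structure is the one optimised in the gas phase, with the solvent model added by a single-point calculation; both members' barriers are counted from the separated molecules; gaps of 1.0 kcal/mol or less are left uncalled.

In the gas phase the calculation gives 24.8 kcal/mol for the difluoromethyl member and 23.0 kcal/mol for the methoxymethyl member; the gap is 1.8 kcal/mol, and the lower barrier is the methoxymethyl member's.

In a conductor-like polarizable continuum model of toluene, the difluoromethyl member has a barrier of 26.4 kcal/mol and the methoxymethyl member one of 24.3 kcal/mol; the gap is 2.1 kcal/mol, and the lower barrier is the methoxymethyl member's.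

The change from the gas phase to the conductor-like model of toluene moves the difluoromethyl member's barrier by +1.6 kcal/mol and the methoxymethyl member's by +1.3 kcal/mol; the gap, the methoxymethyl member's barrier less the difluoromethyl member's, goes from -1.8 kcal/mol to -2.1 kcal/mol: a move of 0.3 kcal/mol.

Over 257 counted pairs, made of 234 reactions of this class, a gap moves by 0.2 kcal/mol in the median where a barrier moves by 1.4 kcal/mol (sizes alone), and by 0.5 kcal/mol or less in eight pairs of ten; of the 139 pairs whose gap is called in the gas phase, the order in the conductor-like model of toluene is the same in 124, the reverse in none and too close to call in 15; the class's count takes in this pair too.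

If a further pair of this class is in question, the gap in the gas phase stands for the gap in the conductor-like model of toluene, give or take 0.5 kcal/mol in eight cases of ten; against a gap's 0.2 kcal/mol, a barrier's own median move is 1.4 kcal/mol: twice as much or more; what is counted is what the change of medium does to a pair's gap, not the error of the continuum model.

With 0.3 kcal/mol, the move of this pair's gap lies within the allowance of 0.5 kcal/mol; and the order stands: the lower barrier is the methoxymethyl member's in the gas phase and in the conductor-like model of toluene.

How often such an estimate holds was counted on some computed cases of the class; for further cases it may hold less often.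

With the geometries unchanged, a better level, ωB97M-V/def2-TZVP, gives gas-phase barriers of 34.6 kcal/mol for the difluoromethyl member and 31.8 kcal/mol for the methoxymethyl member.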